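What stands at the reacting atoms as drawn? The alkyne `[CH:7]#[C:1]Cc1ccc(Br)cc1` ends in C7, which carries one hydrogen and the triple bond to C1. C1 carries a methylene group, and that methylene group links the triple bond to a benzene ring with a bromine at the position opposite the link. The second molecule, `[BH:6]1OCCO1`, is a five-membered ring of one boron, two oxygens and two carbons. Its boron, B6, is flanked by the two ring oxygens and bears one hydrogen, H6, as its third neighbour.

Which reaction joins these two molecules? It is drawn as `Brc1ccc(C[C:1]#[CH:7])cc1.C1CO[BH:6]O1>>Brc1ccc(C/[CH:1]=[CH:7]/[B:6]2OCCO2)cc1`.

As drawn, from left to right, this step is a hydroboration of an alkyne by a free monomeric borane, boron and hydrogen adding to one side over four centres.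

Which bonds change, and between which atoms? Two bonds form and one breaks. C7-B6 forms, joining boron to the terminal carbon of the alkyne. C1-H6 forms, putting the hydrogen from boron on the inner alkyne carbon, the one with the methylene group. B6-H6 breaks.

What is new in the product? In `Brc1ccc(C/[CH:1]=[CH:7]/[B:6]2OCCO2)cc1`, C7 bears the boron ring and its own hydrogen, C1 bears the former H6 and the methylene group, and C7-C1 is a double bond, drawn with the boron ring and the methylene group trans to each other.

Barriers from the separated molecules, in electronic energy, in the gas phase, on geometries optimised at B3LYP-D3(BJ)/def2-SVP.

29.5 kcal/mol at B3LYP-D3(BJ)/def2-SVP, 34.7 kcal/mol at B3LYP-D3(BJ)/def2-TZVP: this step's barrier moves by +5.2 kcal/mol between the two.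

In its class the 126 steps computed alike have a median move of +4.9 kcal/mol; eight of ten are found in the span from +3.5 kcal/mol to +6.2 kcal/mol: this step lies inside that span.

For a next step computed alike, put the B3LYP-D3(BJ)/def2-TZVP barrier at the B3LYP-D3(BJ)/def2-SVP barrier plus the class's median, allowance 1.4 kcal/mol: eight of ten or more of the steps counted came within the allowance.

Left as they are, this step's two barriers are 5.2 kcal/mol apart; the class's median added gives a sum of 34.4 kcal/mol, 0.3 kcal/mol away: within the allowance.

This step belongs to the 126 steps counted.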